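As drawn, the dipole `[O-:7][N+:9]#[C:3]c1ccccc1Cl` carries a chlorophenyl group on C3, with the chlorine next to the point of attachment, and ends in the formally negative O7 beyond the formally positive N9. Its partner `COC(=O)[C:2]#[C:6]C(F)(F)F` is an alkyne with a methyl ester group on C2 and a trifluoromethyl group on C6. In the product `COC(=O)[c:2]1[o:7][n:9][c:3](-c2ccccc2Cl)[c:6]1C(F)(F)F` two new bonds appear: C3-C6 forms and O7-C2 forms. The reacting atoms make up a ring of five atoms at the transition state.

From the structures alone, the forecaster reasoned that both groups on the alkyne pull electrons away and should ease attack by the carbon end of the dipole. It reasoned that the chlorine and the trifluoromethyl group would add some cost at the new carbon-carbon bond. For the energy of the whole step, the forecaster argued that two pi bonds would be traded for two sigma bonds. It expected the new heteroaromatic ring to gain further from conjugation with its aryl and ester groups.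

A word on conventions comes before any energy: what follows is electronic energy at ωB97M-V/def2-TZVP on geometries from B3LYP-D3(BJ)/def2-SVP in the gas phase wherever nothing else is named, with each barrier counted from the separated molecules. For this saddle point the calculation finds a 9.0 kcal/mol barrier in electronic energy above the separated molecules at ωB97M-V/def2-TZVP//B3LYP-D3(BJ)/def2-SVP in the gas phase. On the height of the climb: the blind forecast of 12.0 kcal/mol for the barrier in electronic energy above the separated molecules at ωB97M-V/def2-TZVP//B3LYP-D3(BJ)/def2-SVP in the gas phase came out 3.0 kcal/mol too high. Across the whole step the calculation arrives at a reaction energy in electronic energy between the separate, relaxed molecules of the two sides at ωB97M-V/def2-TZVP//B3LYP-D3(BJ)/def2-SVP in the gas phase that comes to -88.0 kcal/mol. The blind forecast of -61.0 kcal/mol for the reaction energy in electronic energy between the separate, relaxed molecules of the two sides at ωB97M-V/def2-TZVP//B3LYP-D3(BJ)/def2-SVP in the gas phase came out 27.0 kcal/mol too high.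

The same saddle point can be quoted from another starting point. The two partners form a complex, and from there the computed value is a 17.5 kcal/mol barrier in electronic energy above the complex of the two partners at ωB97M-V/def2-TZVP//B3LYP-D3(BJ)/def2-SVP in the gas phase. At the level of the geometries themselves, counted from the complex of the two partners the barrier in electronic energy at B3LYP-D3(BJ)/def2-SVP in the gas phase is 12.4 kcal/mol higher than counted from the separated molecules. Keep basis-set superposition in mind: with a double-zeta basis, partners that sit close use each other's basis functions, so the complex and the saddle point both come out a few kcal/mol too low relative to the separated molecules.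

The next variable is the level of theory applied to fixed geometries. In that comparison, keeping the structures of the saddle point and of the minima on both sides as B3LYP-D3(BJ)/def2-SVP gave them, the barrier in electronic energy above the separated molecules in the gas phase is 4.9 kcal/mol at B3LYP-D3(BJ)/def2-SVP, 8.7 kcal/mol at M06-2X/6-31G(d), 12.9 kcal/mol at M06-2X/def2-TZVP, 10.4 kcal/mol at ωB97X-D/6-311+G(d,p) and 9.0 kcal/mol at ωB97M-V/def2-TZVP. Against the geometry's own level, going from B3LYP-D3(BJ)/def2-SVP to M06-2X/def2-TZVP//B3LYP-D3(BJ)/def2-SVP, in electronic energy in the gas phase, raises the barrier, counted from the separated molecules, by 8.0 kcal/mol. With the other basis set for that functional, going from B3LYP-D3(BJ)/def2-SVP to M06-2X/6-31G(d)//B3LYP-D3(BJ)/def2-SVP, in electronic energy in the gas phase, raises the barrier, counted from the separated molecules, by 3.8 kcal/mol.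

The medium comes as the final variable, through continuum models of two solvents. For acetonitrile, going from the gas phase to the SMD (solvation model based on density) continuum model of acetonitrile at B3LYP-D3(BJ)/def2-SVP, in electronic energy, raises the barrier, counted from the separated molecules, by 1.2 kcal/mol. For toluene, going from the gas phase to the SMD (solvation model based on density) continuum model of toluene at B3LYP-D3(BJ)/def2-SVP, in electronic energy, raises the barrier, counted from the separated molecules, by 1.6 kcal/mol.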